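Notes to self, reading the drawing before anything else: `COc1cccc([C:9]2=[C:2](C(F)(F)F)[CH2:6][C:7](=[O:8])[CH2:1]2)c1>>COc1cccc([C:9]([C:2](C(F)(F)F)=[CH2:6])=[CH2:1])c1.[C-:7]#[O+:8]`. The ring on the left has five atoms: C9, C2, C6, C7 and C1. C9 carries the methoxyphenyl ring, with the methoxy group meta to the point of attachment. C2 carries the trifluoromethyl group, and C9 and C2 share the ring's only carbon-carbon double bond, so neither alkene carbon has a hydrogen. C6 and C1 are plain methylene groups, C6 beside C2 and C1 beside C9. Both are bonded to C7, the ketone carbon, which holds O8 as its carbonyl oxygen. So the ketone and the alkene are separated by one methylene on each side.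

On the right stand two molecules, the diene `[CH2:1]=[C:9]([C:2](=[CH2:6])C(F)(F)F)c1cccc(OC)c1` and carbon monoxide `[C-:7]#[O+:8]`. The ring is gone, and C7 has left with O8 as a separate molecule. That takes two bonds out: C6-C7 breaks and C1-C7 breaks. No hydrogen moves: C1 and C6 are methylene carbons on both sides of the arrow, and they are now the two ends of the diene. Each of them needs a partner for the bonding it gave up, and it finds one in the ring neighbour it already has: C6-C2 rises to a double bond, and C9-C1 rises to a double bond. C2 and C9 cannot keep their own double bond under that count, so C2-C9 drops to a single bond. C7-O8 goes from the double bond of the ketone to the triple bond drawn in carbon monoxide. The methoxyphenyl ring and the trifluoromethyl group keep their carbons, and C9 and C2 end up in the middle of the diene. How high is the saddle point between these two ends?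

Energies are electronic, at B3LYP-D3(BJ)/def2-SVP; the barrier is counted from the minimum at the reactant end of the path; each number in a solvent rests on single points at the gas-phase geometries and is set against the gas phase; 0.5 kcal/mol or less counts as about the same. For the extrusion of carbon monoxide, the calculation gives a barrier of 55.8 kcal/mol in the gas phase. In acetonitrile the conductor-like model raises the barrier by 2.0 kcal/mol and SMD raises it by 4.1 kcal/mol. In toluene the conductor-like model raises the barrier by 1.2 kcal/mol and SMD raises it by 3.4 kcal/mol. Of the two solvents in the conductor-like model, acetonitrile gives the higher barrier, by 0.8 kcal/mol. Charges are IAO charges. The labelled atoms are the ring carbons C1, C2, C6, C7 and C9 and the carbonyl oxygen O8; at them C6-C7 and C1-C7 break, C6-C2 and C9-C1 gain double-bond character, C2-C9 drops to a single bond, and C7-O8 goes from a double to a triple bond. Signs aside, the labelled atoms bear 0.42 e less charge at the transition state than at the reactant end of the path. Take 100 steps computed alike whose labelled atoms bear over 0.10 e less charge, signs aside, at the transition state: acetonitrile in the conductor-like model lowers the barrier in 31 of them, leaves it about the same in 36 and raises it in 33; this step is among the 33 with the higher barrier; in SMD acetonitrile raises this step's barrier.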